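Bonds to account for in `Cl[C:1]#[CH:8].Cl[B:9](Cl)[Cl:3]>>Cl/[C:1](=[CH:8]/[B:9](Cl)Cl)[Cl:3]`: C8-B9 and C1-Cl3 have to be made, and B9-Cl3 has to be broken. As drawn, from left to right, this step is a haloboration of an alkyne, boron and the halogen adding to one side over four centres. The alkyne is chloroethyne, `[CH:8]#[C:1]Cl`: C1 carries a chlorine, C8 carries a hydrogen, and the two carbons share a triple bond. Its partner is boron trichloride, `Cl[B:9](Cl)[Cl:3]`, where B9 has three chlorines and nothing else. Neither molecule carries a formal charge. Of the three chlorines on B9, Cl3 is the one that changes partner. The carbon holding a chlorine takes Cl3, and the carbon holding the hydrogen takes the boron. In the product, `Cl[B:9](Cl)[CH:8]=[C:1](Cl)[Cl:3]`, C1 bears two chlorines, C8 bears a hydrogen and a boron with two chlorines, and C8-C1 is drawn double. Electronic energies in the gas phase, barriers from the separated molecules; both levels on geometries from B3LYP-D3(BJ)/def2-SVP. This step's barrier reads 13.0 kcal/mol at B3LYP-D3(BJ)/def2-SVP and 17.2 kcal/mol at ωB97M-V/def2-TZVP, a move by +4.2 kcal/mol. Of its class 53 steps are computed alike: for them that move has a median of +4.2 kcal/mol, and eight of ten lie between +2.6 kcal/mol and +4.9 kcal/mol: this step lies inside that span. For a next step computed alike expect the barrier at ωB97M-V/def2-TZVP within 1.6 kcal/mol of its barrier at B3LYP-D3(BJ)/def2-SVP plus the class's median: eight of ten or more of the counted steps lay inside. With nothing added this step's barriers at B3LYP-D3(BJ)/def2-SVP and at ωB97M-V/def2-TZVP lie 4.2 kcal/mol apart; once the median is added the distance is 0.0 kcal/mol (the sum: 17.2 kcal/mol): within the allowance. The 53 steps counted include this step.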